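How high is the barrier for this step, `CC(C)(C)O[C@@:6](Oc1ccccc1)([N@H+:7](Cc1ccncc1)C[C@H](O)[C@H](c1ccccc1)n1ccc2ccccc21)[O-:1].[nH:5]1[c:10](cccc1)=[O:8]>>c1cccc(O[C@@:6]([N:7](C[C@H](O)[C@@H](n2ccc3ccccc23)c2ccccc2)Cc2ccncc2)(OC(C)(C)C)[OH:1])c1.[c:10]1([OH:8])[n:5]cccc1`, and how far have H5 and H7 moved at the saddle point?

On seeing these structures, the forecaster thought of the pyridone as a shuttle that works at both ends. It reasoned that N5-H5 would reach toward the alkoxide at O1 and that O8 would reach toward the ammonium proton on N7.

Now read the drawing with me. In the substrate C6 carries O1 with its negative charge and N7 with its positive charge and H7, beside a tert-butoxy group and a phenoxy group. In the pyridone N5 bears H5 and C10 bears O8. As drawn, O1-H5 and H7-O8 form while N7-H7 and N5-H5 break.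

The step is a proton relay through 2-pyridone that turns a zwitterionic tetrahedral adduct into the neutral one.

Let us return to the forecaster's reasoning about the energy. The forecaster judged the alkoxide to be highly basic, and it judged the ammonium to be very acidic. It expected the separated charges to be poorly stabilised in the gas phase, so the step should be strongly downhill. It also pictured two strong contacts holding the reactants together, and it expected them to prepare the transfer. From all this the barrier should be very small.

The forecaster then turned to the two protons. The forecaster reasoned that neutralising the alkoxide offered the stronger driving force, so H5 should move first. N5-H5 should be noticeably stretched at the saddle point but should remain unbroken. H7 should remain mainly on N7. The forecaster reasoned that the acidic ammonium would be strongly engaged with the carbonyl oxygen, so the H7-O8 contact should be much shorter than an ordinary contact of that kind.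

Now for the calculation, and first a word on how to read its numbers. Counting starts at the minimum on the reactant side, in gas-phase electronic energy; at the reactant end the molecules form one complex. OrbMol v2 (a neural network potential) produced both geometries and energies.

The step has a barrier that comes to 7.8 kcal/mol. The blind forecast of 2.5 kcal/mol for the barrier lies 5.3 kcal/mol under the calculated value. Next comes a reaction energy that comes to 0.7 kcal/mol from start to end of the path, where the products lie together as one complex. At this level, and counted from complex to complex, the guess of a strongly downhill step does not hold. One arrangement and conformer of the partners was followed, and a lower one may exist.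

On to the geometry, patiently, one proton at a time. The bond orders are Wiberg's, taken from GFN2-xTB.

Take H5 on the pyridone: the structures show N5-H5 of length 1.04 Å at the reactant end of the path and an N5-H5 distance of 1.19 Å at the saddle. The guess of 1.20 Å for N5-H5 is 0.01 Å longer than the calculated value. Its new partner gives an O1-H5 length of 1.30 Å in the transition structure and an O1-H5 distance of 1.00 Å at the end of the path. For H5 the bond orders come out as N5-H5 with a bond order of 0.54 in the transition state and O1-H5 with a bond order of 0.34.

Now H7 on the ammonium nitrogen: the structures show N7-H7 measuring 1.04 Å at the path's start and an N7-H7 distance of 1.38 Å in the transition state. N7-H7 in the transition state, 1.38 Å, is longer than N5-H5, 1.19 Å. This proton has N7-H7 with a bond order of 0.33 at the saddle point and H7-O8 with a bond order of 0.54. So H7 is ahead, and the guesses that H5 would move first and that H7 would remain mainly on N7 do not hold. Two bonds between heavy atoms belong in the same picture, and the saddle point has C6-O1 with a bond order of 1.17 and O8-C10 with a bond order of 1.28.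

That leaves O8, the oxygen that receives H7, where the optimised structures have H7-O8 at 1.00 Å at the product end and an H7-O8 distance of 1.14 Å at the saddle point. For this distance, the guess of 1.45 Å for H7-O8 is 0.31 Å longer than the calculated value. The potential imitates ωB97M-V in def2-TZVPD. To agree with DFT on steps of this kind, the energy of the saddle point was lowered by three tenths of a kcal/mol. Zero-point energy is missing from the electronic energies, and a hydrogen moves in this step.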